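I start at the reactant end, with both molecules as drawn and every bond still in place. The reaction is `CC(=O)[CH:8]=[N+:3]=[N-:9].CCC(=O)/[CH:4]=[CH:6]/C>>CCC(=O)[C@@H:4]1[N:9]=[N:3][C@H:8](C(C)=O)[C@H:6]1C`.

I take the left molecule. C8 carries an acetyl group and one hydrogen. It is double-bonded to N3, and N3 is double-bonded to the terminal N9. N3 holds a positive formal charge, N9 a negative one. Now the right molecule. C4 and C6 share a double bond, drawn trans. C4 carries a propanoyl group and C6 a methyl group. As drawn, from left to right, this step is a 1,3-dipolar cycloaddition of a diazo compound to an alkene.

Now I read the product side. C8 is joined to C6 and N9 is joined to C4. Walking round from C4 I meet N9, N3, C8 and C6, and then C4 again, so the product holds a ring of five atoms. Two bonds form: C8-C6 and N9-C4. C6-C4 drops to a single bond. C8-N3 drops to a single bond. In the ring, C8 keeps the acetyl group, C4 the propanoyl group and C6 the methyl group. The product as drawn has no formal charges. C4, C6 and C8 are stereocentres there. I commit to that bookkeeping and turn to the path.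

Next I need my scale. Energies are given in electronic energy at B3LYP-D3(BJ)/def2-SVP in the gas phase and a barrier is counted from the complex of the two partners, unless something else is named. The bond orders are of Wiberg's kind, in the IAO basis.

I watch C8-C6 and N9-C4 along the path. Once 4% of the stretch of the path in which the bonds change lies behind, the electronic energy at B3LYP-D3(BJ)/def2-SVP in the gas phase has come to 8.2 kcal/mol above the complex of the two partners; C8-C6 measures 2.57 Å (bond order 0.08), N9-C4 measures 2.66 Å (0.04).

Where does the transition state lie? The transition state is reached at 40% of the stretch of the path in which the bonds change. What do C8-C6 and N9-C4 measure at that place? Once 40% of the stretch of the path in which the bonds change lies behind, the electronic energy at B3LYP-D3(BJ)/def2-SVP in the gas phase has come to 18.1 kcal/mol above the complex of the two partners; C8-C6 measures 2.10 Å (bond order 0.43), N9-C4 measures 2.33 Å (0.28).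

How high is the climb? It comes out as a barrier of 18.1 kcal/mol at B3LYP-D3(BJ)/def2-SVP in the gas phase, in electronic energy, above the complex of the two partners. Beside it stands a barrier of 19.7 kcal/mol at ωB97M-V/def2-TZVP//B3LYP-D3(BJ)/def2-SVP in the gas phase, in electronic energy, above the complex of the two partners.

Is this transition state early or late? Early or late is judged here by the bond orders: on average the two forming bonds have come 37% of their way at the transition state (early under 40%, late over 60%), which makes it early; the place on the way, in per cent of the stretch, is a second measure. The path runs in one stage.

I go on along the path and look at C8-C6 and N9-C4 again. Once 98% of the stretch of the path in which the bonds change lies behind, the electronic energy at B3LYP-D3(BJ)/def2-SVP in the gas phase has come to 9.0 kcal/mol below the complex of the two partners; C8-C6 measures 1.57 Å (bond order 0.94), N9-C4 measures 1.65 Å (0.86).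

The point at 98% of that stretch is not the path's end: its energy stands 4.1 kcal/mol above the minimum at the product end of the path. The calculation gives a -13.1 kcal/mol reaction energy at B3LYP-D3(BJ)/def2-SVP in the gas phase, in electronic energy, between the minima at the two ends of the path. This step's reaction energy is better taken from ωB97M-V/def2-TZVP, which on the same geometries gives -22.1 kcal/mol.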